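The groups on the reacting atoms can be read from the reaction as drawn, `CCC[C-:6]([C:7](C)=[CH2:3])[N+:1](C)=[CH2:2]>>CCC[C:6]1=[C:7](C)[CH2:3][CH2:2][N:1]1C`. In the reactant, C6 carries the formal negative charge and a propyl group, and it is bonded to both N1 and C7. N1 carries the formal positive charge and a methyl group, and C2 is a methylene end on N1. C7 carries a methyl group, and C3 is a methylene end on C7. As drawn, from left to right, this step is a 1,5-electrocyclisation of a C-vinyl azomethine ylide. C2-C3 forms, so a ring closes, and the product as drawn has a five-membered ring. C6-C7 rises to a double bond, while N1-C2 and C7-C3 each drop to a single bond.

How high is the barrier to this closure, and how far does the number differ from level to level? Which way does each level shift it? Here the level is B3LYP-D3(BJ)/def2-SVP in the gas phase, energies are told in electronic energy and a barrier is measured from the reactant at its lowest located minimum, save where something else is named. The saddle point and the minima on both sides were optimised at B3LYP-D3(BJ)/def2-SVP, and every other level named here is a single point on those structures.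

The calculation assigns the step a barrier that comes to 8.8 kcal/mol in electronic energy above the reactant at its lowest located minimum at B3LYP-D3(BJ)/def2-SVP in the gas phase. The first single point returns a barrier that comes to 8.6 kcal/mol in electronic energy above the reactant at its lowest located minimum at B3LYP-D3(BJ)/6-31G(d)//B3LYP-D3(BJ)/def2-SVP in the gas phase. The next one yields a barrier that comes to 7.9 kcal/mol in electronic energy above the reactant at its lowest located minimum at PBE0-D3(BJ)/def2-SVP//B3LYP-D3(BJ)/def2-SVP in the gas phase. Beside it stands a barrier that comes to 8.6 kcal/mol in electronic energy above the reactant at its lowest located minimum at PBE0-D3(BJ)/def2-TZVP//B3LYP-D3(BJ)/def2-SVP in the gas phase. The last single point comes to a barrier that comes to 10.0 kcal/mol in electronic energy above the reactant at its lowest located minimum at M06-2X/def2-TZVP//B3LYP-D3(BJ)/def2-SVP in the gas phase.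

Now the reaction energies, taken in the same sequence. Closing the ring carries a reaction energy of -45.6 kcal/mol in electronic energy between the reactant and the product, each at its lowest located minimum at B3LYP-D3(BJ)/def2-SVP in the gas phase. The first single point returns a reaction energy of -47.4 kcal/mol in electronic energy between the reactant and the product, each at its lowest located minimum at B3LYP-D3(BJ)/6-31G(d)//B3LYP-D3(BJ)/def2-SVP in the gas phase. The next one yields a reaction energy of -51.7 kcal/mol in electronic energy between the reactant and the product, each at its lowest located minimum at PBE0-D3(BJ)/def2-SVP//B3LYP-D3(BJ)/def2-SVP in the gas phase. Beside it stands a reaction energy of -49.0 kcal/mol in electronic energy between the reactant and the product, each at its lowest located minimum at PBE0-D3(BJ)/def2-TZVP//B3LYP-D3(BJ)/def2-SVP in the gas phase. The last single point comes to a reaction energy of -48.1 kcal/mol in electronic energy between the reactant and the product, each at its lowest located minimum at M06-2X/def2-TZVP//B3LYP-D3(BJ)/def2-SVP in the gas phase.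

What remains is the shift of each barrier against the level of the geometry. For the first single point, in electronic energy in the gas phase, the change from B3LYP-D3(BJ)/def2-SVP to B3LYP-D3(BJ)/6-31G(d)//B3LYP-D3(BJ)/def2-SVP moves the barrier, counted from the reactant at its lowest located minimum, by 0.2 kcal/mol: the two values count as about the same. For the next, in electronic energy in the gas phase, the change from B3LYP-D3(BJ)/def2-SVP to PBE0-D3(BJ)/def2-SVP//B3LYP-D3(BJ)/def2-SVP moves the barrier, counted from the reactant at its lowest located minimum, by 0.9 kcal/mol: the two values count as about the same. The one beside it gives a shift of its own: in electronic energy in the gas phase, the change from B3LYP-D3(BJ)/def2-SVP to PBE0-D3(BJ)/def2-TZVP//B3LYP-D3(BJ)/def2-SVP moves the barrier, counted from the reactant at its lowest located minimum, by 0.2 kcal/mol: the two values count as about the same. For the last single point, in electronic energy in the gas phase, the change from B3LYP-D3(BJ)/def2-SVP to M06-2X/def2-TZVP//B3LYP-D3(BJ)/def2-SVP raises the barrier, counted from the reactant at its lowest located minimum, by 1.2 kcal/mol.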